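The 3-chlorophenyl member: `C/[N:7]=[N+:9](\C)[N-:2]c1cccc(Cl)c1.Cl[C:4]#[CH:5]>>C[N:7]1[N:9](C)[N:2](c2cccc(Cl)c2)[C:4](Cl)=[CH:5]1`. The pentafluorophenyl member: `C/[N:7]=[N+:9](\C)[N-:2]c1c(F)c(F)c(F)c(F)c1F.Cl[C:4]#[CH:5]>>C[N:7]1[N:9](C)[N:2](c2c(F)c(F)c(F)c(F)c2F)[C:4](Cl)=[CH:5]1`. The pair shown is made of two reactions of a single class: from left to right as drawn, a 1,3-dipolar cycloaddition of an azimine to an alkyne each time.

One group separates the two members: the ring on N2 is a 3-chlorophenyl ring in the 3-chlorophenyl member and a pentafluorophenyl ring in the pentafluorophenyl member. On the left-hand side of each reaction stand two separate molecules. One is an azimine, an open chain of three nitrogen atoms, N7, N9 and N2, with a methyl group on N7 and another on N9, a double bond N7-N9, a positive formal charge on N9 and a negative formal charge on N2. The other is chloroethyne, with a triple bond C4-C5, chlorine on C4 and hydrogen on C5. On the right-hand side stands one molecule without formal charges, built on a five-membered ring of N7, N9, N2, C4 and C5. Two bonds form: N7-C5 and N2-C4. No bond breaks as drawn; N7-N9 drops to a single bond, C5-C4 is a double bond on the right-hand side, and the formal charges on N9 and N2 are gone. The changed group is attached directly to N2 on both sides, and N2 is an atom that gains a new bond. Within the group, the chlorine of the 3-chlorophenyl member stands further off, on the ring carbon two ring bonds from the carbon attached to N2, and the fluorine atoms of the pentafluorophenyl member stand on all five remaining ring carbons.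

Lower means more negative or less positive, and a lower member is named only where the two differ by more than 1.0 kcal/mol; the structures of reactants and products were optimised once, at B3LYP-D3(BJ)/def2-SVP, and both levels use them; for both members the reaction energy is taken between the separate, relaxed molecules of the two sides, right-hand side less left-hand side; what is compared throughout is the electronic reaction energy in the gas phase. Taken at B3LYP-D3(BJ)/def2-SVP, the reaction energy is -69.8 kcal/mol in the 3-chlorophenyl member's case and -59.0 kcal/mol in the pentafluorophenyl member's, so that the 3-chlorophenyl member lies 10.8 kcal/mol lower. For the reaction energy at ωB97M-V/def2-TZVP the calculation returns -69.5 kcal/mol for the 3-chlorophenyl member and -58.0 kcal/mol for the pentafluorophenyl member: a difference of 11.5 kcal/mol, and the 3-chlorophenyl member lies lower. The pentafluorophenyl member's reaction energy less the 3-chlorophenyl member's equals the energy of an exchange on paper, in which the pentafluorophenyl member's reaction runs forwards and the 3-chlorophenyl member's backwards. The 3-chlorophenyl member's reaction energy shifts by +0.3 kcal/mol between B3LYP-D3(BJ)/def2-SVP and ωB97M-V/def2-TZVP; the pentafluorophenyl member's shifts by +1.0 kcal/mol; the difference between the two changes by 0.7 kcal/mol, from +10.8 kcal/mol to +11.5 kcal/mol. For 570 pairs from 377 reactions of the class, one reaction energy shifts by 1.6 kcal/mol and a pair's difference by 1.1 kcal/mol (median sizes); in eight pairs out of ten the difference changes by 2.0 kcal/mol at most; 447 pairs can be ranked at B3LYP-D3(BJ)/def2-SVP, and at ωB97M-V/def2-TZVP the ranking is unchanged in 417, reversed in 1 and lost, as too close, in 29; that count includes this pair. Looking ahead to the next pair of this class, estimate the difference at ωB97M-V/def2-TZVP by the one at B3LYP-D3(BJ)/def2-SVP; eight times out of ten the two lie within 2.0 kcal/mol; in 417 of the 447 ranked pairs the lower member stays the same; the 1.1 kcal/mol of a difference compares with 1.6 kcal/mol for a reaction energy on its own: larger, though not double; the counts compare one setting with the other and give no verdict on either level. Held against that rule, this pair's difference changes by 0.7 kcal/mol, within the rule's 2.0 kcal/mol; at B3LYP-D3(BJ)/def2-SVP as at ωB97M-V/def2-TZVP, the lower reaction energy belongs to the 3-chlorophenyl member.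

How often such an estimate holds was counted on some computed cases of the class; for further cases it may hold less often.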